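What can be read off the drawing before anything is computed? In `CO[c:3]1[cH:4][cH:9][cH:5]o1` a methoxy group stands on C3, which is bonded to the ring oxygen and to C4. C5, the other carbon on that oxygen, carries only hydrogen. In `[CH2:6]=[CH:2][N+](=O)[O-]` the nitro group stands on C2, and C6 is a methylene end.

Which carbon of the alkene goes to which carbon of the ring? Two answers are possible. The meta pairing forms C3-C6 and C5-C2, as in `CO[c:3]1o[cH:5][cH:9][cH:4]1.O=[N+]([O-])[CH:2]=[CH2:6]>>CO[C@:3]12O[C@H:5]([CH:9]=[CH:4]1)[C@H:2]([N+](=O)[O-])[CH2:6]2`. The ortho pairing forms C3-C2 and C5-C6, as in `CO[c:3]1o[cH:5][cH:9][cH:4]1.O=[N+]([O-])[CH:2]=[CH2:6]>>CO[C@:3]12O[C@H:5]([CH:9]=[CH:4]1)[CH2:6][C@@H:2]2[N+](=O)[O-]`. Each pairing comes as an endo path and an exo path, which makes four paths with the names endo meta, endo ortho, exo ortho and exo meta. On all four, C4-C9 rises to a double bond, while C3-C4, C9-C5 and C2-C6 drop to single bonds. The reacting atoms form a ring of six atoms at each transition state.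

What should one expect from the structures alone? The forecaster reasoned that the methoxy group would concentrate the filled orbital of the ring on C5. The forecaster reasoned that the nitro group would concentrate the empty orbital of the alkene on C6. The forecaster expected that the strongest interaction would join C5 to C6 and that both ortho paths would therefore lie below both meta paths. The forecaster argued that the meta pairing would align the large coefficients badly. The forecaster thought that an endo nitro group would gain from overlap with the developing C9-C4 double bond. The forecaster judged that endo would lie below exo within each pairing, and that this gap would be smaller than the gap between the pairings.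

Energies are given in electronic energy at ωB97M-V/def2-TZVP//B3LYP-D3(BJ)/def2-SVP in the gas phase, unless something else is named, and a barrier is counted from the separated molecules. The blind forecast that the barriers would rise in the order the endo ortho path, the exo ortho path, the endo meta path and the exo meta path holds as far as the calculation tells them apart: in rising order of the barrier in electronic energy above the separated molecules at ωB97M-V/def2-TZVP//B3LYP-D3(BJ)/def2-SVP in the gas phase: the endo ortho path, 9.1 kcal/mol; the exo ortho path, 11.3 kcal/mol; the endo meta path, 14.6 kcal/mol, and the exo meta path, 15.0 kcal/mol, about the same.

How wide is the spread, then? The series has a range of 5.9 kcal/mol between the lowest and the highest value of the barrier in electronic energy above the separated molecules at ωB97M-V/def2-TZVP//B3LYP-D3(BJ)/def2-SVP in the gas phase in the series. Within the ortho pairing, the calculation finds that the barrier in electronic energy above the separated molecules at ωB97M-V/def2-TZVP//B3LYP-D3(BJ)/def2-SVP in the gas phase of the exo ortho path lies 2.2 kcal/mol above that of the endo ortho path, and the endo ortho path is favoured over the exo ortho path, of the paths computed. Across the two endo paths, the barrier in electronic energy above the separated molecules at ωB97M-V/def2-TZVP//B3LYP-D3(BJ)/def2-SVP in the gas phase of the endo ortho path lies 5.5 kcal/mol below that of the endo meta path.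

What do the transition states look like? The distances of the two new bonds have to be known. C5-C6 at the transition state of the endo ortho path, 1.91 Å, is shorter than C3-C2, 2.66 Å, and C5-C6 at the transition state of the exo ortho path, 1.90 Å, is shorter than C3-C2, 2.73 Å. For the meta pairing, C5-C2 at the transition state of the endo meta path, 2.20 Å, is longer than C3-C6, 2.05 Å, and C5-C2 at the transition state of the exo meta path, 2.19 Å, is longer than C3-C6, 2.04 Å.

Distances alone leave open how far each bond has come. By bond order is meant the Wiberg bond order in the IAO basis, at B3LYP-D3(BJ)/def2-SVP. On the endo ortho path, C5-C6 stands at 57% of its change in bond order at the transition state of the endo ortho path, and C3-C2 stands at 12% of its change in bond order. On the exo ortho path, C5-C6 stands at 57% of its change in bond order at the transition state of the exo ortho path, and C3-C2 stands at 12% of its change in bond order. At the transition state of the endo ortho path, C5-C6 is further along than C3-C2, and C5-C6 is further along than C3-C2 at the transition state of the exo ortho path. On the endo meta path, C3-C6 stands at 48% of its change in bond order at the transition state of the endo meta path, and C5-C2 stands at 39% of its change in bond order. On the exo meta path, C3-C6 stands at 49% of its change in bond order at the transition state of the exo meta path, and C5-C2 stands at 39% of its change in bond order.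

Where does each saddle point stand along its path? The transition state of the endo ortho path is early, and the transition state of the exo ortho path is early. The transition state of the endo meta path is central, and the transition state of the exo meta path is central.

One quantity is still missing: the energy of each product against the separated molecules. The endo meta path comes to a reaction energy of -20.8 kcal/mol in electronic energy between the separate, relaxed molecules of the two sides at ωB97M-V/def2-TZVP//B3LYP-D3(BJ)/def2-SVP in the gas phase on the endo meta path. The endo ortho path has a reaction energy of -19.4 kcal/mol in electronic energy between the separate, relaxed molecules of the two sides at ωB97M-V/def2-TZVP//B3LYP-D3(BJ)/def2-SVP in the gas phase on the endo ortho path. For the exo ortho path the calculation yields a reaction energy of -18.6 kcal/mol in electronic energy between the separate, relaxed molecules of the two sides at ωB97M-V/def2-TZVP//B3LYP-D3(BJ)/def2-SVP in the gas phase on the exo ortho path. The exo meta path shows a reaction energy of -20.1 kcal/mol in electronic energy between the separate, relaxed molecules of the two sides at ωB97M-V/def2-TZVP//B3LYP-D3(BJ)/def2-SVP in the gas phase on the exo meta path.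

Does the reaction energy go along with the barrier here?

Among the four paths, in every pair that differs in both, the lower barrier in electronic energy above the separated molecules at ωB97M-V/def2-TZVP//B3LYP-D3(BJ)/def2-SVP in the gas phase goes with the higher reaction energy between the separate, relaxed molecules of the two sides; in two further pairs the barrier differs though the reaction energy does not.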